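Take the drawing in front of you: `N#Cc1ccc(/[CH:5]=[CH:7]\[CH2:4][SiH3:9])cc1>>N#Cc1ccc([C@@H:5]([CH:7]=[CH2:4])[SiH3:9])cc1`. On the left, C4 is a methylene end that carries the silyl group, with Si9 bonded to it. C4 is joined to C7, C7 is double-bonded to C5, and C5 carries a benzene ring with a cyano group on it. As drawn, from left to right, this step is a 1,3-silyl shift of an allylsilane. What has to happen? Si9-C4 breaks and Si9-C5 forms, while C7-C5 drops to a single bond and C4-C7 rises to a double bond. Si9 ends up on C5, at the other end of the three-carbon chain. Does Si9 leave C4 and then land on C5, or does it bridge both ends at once? And what does the move cost you?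

Go to the transition state. There you find Si9-C5 at 2.41 Å and Si9-C4 at 2.43 Å at the transition state. For the next question, note that the bond orders are of Wiberg's kind, in the IAO basis and the charges are IAO charges, at B3LYP-D3(BJ)/def2-SVP. How far has each bond come? The saddle point has Si9-C5 with a bond order of 0.21 at the transition state and Si9-C4 with a bond order of 0.20. Put as progress, Si9-C5 stands at 22% of its change in bond order, while Si9-C4 stands at 77% of its change in bond order. What about the sequence? Along the path Si9-C4 changes before Si9-C5. Does anything stop along the way? The path has a single stage, and this is a central transition state. And the migrating atom itself? You can compare 0.64 e on Si9 at the reactant end of the path with 0.74 e on Si9 at the transition state.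

Now for the cost. From here on, energies are given in enthalpy at PBE0-D3(BJ)/def2-TZVP//B3LYP-D3(BJ)/def2-SVP in the gas phase, unless something else is named, and a barrier is counted from the reactant at its lowest located minimum. For this step the calculation gives a barrier in enthalpy above the reactant at its lowest located minimum at PBE0-D3(BJ)/def2-TZVP//B3LYP-D3(BJ)/def2-SVP in the gas phase that comes to 42.0 kcal/mol. Where does the step end? On the product side you arrive at a reaction energy of 4.7 kcal/mol in enthalpy between the separate, relaxed molecules of the two sides at PBE0-D3(BJ)/def2-TZVP//B3LYP-D3(BJ)/def2-SVP in the gas phase.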